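`F/[CH:8]=[CH:1]/[CH:2]=[CH2:6].C[N:7]=[O:3]>>C[N:7]1[CH2:6][CH:2]=[CH:1][C@@H:8](F)[O:3]1`

`[CH2:6]=[CH:2][CH:1]=[CH2:8].C[N:7]=[O:3]>>C[N:7]1[CH2:6][CH:2]=[CH:1][CH2:8][O:3]1`

The two reactions shown share their class: either one, taken from left to right as drawn, is a hetero-Diels-Alder reaction of a diene with a heterodienophile.

In both the fluoro member and the hydrogen member, the left-hand side holds the same partner, a methyl group on N7 with N7 double-bonded to O3, beside an open chain of four carbons, C6, C2, C1 and C8, with double bonds at C6-C2 and C1-C8. The right-hand side of each member is one molecule, a six-membered ring of N7, C6, C2, C1, C8 and O3. Two bonds are new on that side: C6-N7 and C8-O3 form. C6-C2, C1-C8 and N7-O3 each drop to a single bond, and C2-C1 rises to a double bond. The one changed group sits on C8, itself an atom of the new bond C8-O3 and of C1-C8. In the fluoro member C8 carries a fluorine atom on the left-hand side and on the right-hand side; in the hydrogen member that position holds a hydrogen atom.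

Which member has the lower, that is the more negative, reaction energy is said only for differences above 1.0 kcal/mol; neither the kind of energy nor the level changes: each number is an electronic reaction energy at B3LYP-D3(BJ)/def2-SVP; the structures of reactants and products were optimised once, in the gas phase, and both media use them; one definition serves both members: right-hand side less left-hand side, taken between the separate, relaxed molecules of the two sides. The fluoro member has a reaction energy of -42.2 kcal/mol in the gas phase, the hydrogen member one of -36.1 kcal/mol: the fluoro member is lower in reaction energy by 6.1 kcal/mol. In a conductor-like polarizable continuum model of toluene, -42.0 kcal/mol is computed as the reaction energy of the fluoro member, -35.3 kcal/mol as that of the hydrogen member, so that the fluoro member lies 6.7 kcal/mol lower. Run the hydrogen member's reaction forwards and the fluoro member's backwards, on paper: the energy of that exchange is the hydrogen member's reaction energy less the fluoro member's. On going from the gas phase to the conductor-like model of toluene the reaction energy of the fluoro member shifts by +0.2 kcal/mol, the one of the hydrogen member by +0.8 kcal/mol; the difference reads +6.1 kcal/mol in the gas phase and +6.7 kcal/mol in the conductor-like model of toluene and so changes by 0.6 kcal/mol. The count for this class covers 479 pairs built from 470 reactions: by size, reaction energies shift by 1.1 kcal/mol in the median and differences change by 0.3 kcal/mol; eight in ten differences change by no more than 0.7 kcal/mol; 337 pairs can be ranked in the gas phase, and in the conductor-like model of toluene the ranking is unchanged in 324, reversed in none and lost, as too close, in 13; this pair is part of that count. For one more pair from the class, the difference in the gas phase serves as the estimate in the conductor-like model of toluene, to within 0.7 kcal/mol eight times out of ten; the ranking is kept in 324 of 337 ranked pairs; for a single reaction energy the median shift is 1.1 kcal/mol, two times the difference's 0.3 kcal/mol or more; agreement between the two settings is counted; the accuracy of the continuum model is a separate matter. For this pair the rule is off by 0.6 kcal/mol, a miss within the 0.7 kcal/mol that covers eight pairs in ten; in the gas phase as in the conductor-like model of toluene, the lower reaction energy belongs to the fluoro member.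

How often such an estimate holds was counted on some computed cases of the class; for further cases it may hold less often.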